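The question is which bonds change in the reaction `Fc1ccc([C:1]#[N+:8][O-:2])cc1.C/[CH:4]=[CH:3]/C=O>>C[C@H:4]1[O:2][N:8]=[C:1](c2ccc(F)cc2)[C@@H:3]1C=O` and what barrier this step has.

The ring of atoms in which the bonds change has five members at the saddle point: C1, N8, O2, C4 and C3, in that order around it, and in this transition state the aldehyde's carbonyl group is s-trans to the reacting C3-C4 double bond. As drawn, from left to right, this step is a 1,3-dipolar cycloaddition of a nitrile oxide to an alkene.

In the nitrile oxide, C1 carries a benzene ring with a fluorine atom para to it. C1 is joined by a triple bond to N8, which bears a formal positive charge. N8 is bonded to O2, which bears a formal negative charge. The alkene is drawn as the trans isomer, with a double bond between C3 and C4. C4 carries a methyl group and a hydrogen, and C3 carries a hydrogen and a formyl group, so this partner is an unsaturated aldehyde.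

Two bonds form. C1-C3 forms between the carbon of the nitrile oxide and the alkene carbon with the formyl group. O2-C4 forms between the oxygen of the nitrile oxide and the alkene carbon with the methyl group. C1-N8 drops to a double bond, and C3-C4 drops to a single bond. The drawn product carries formal charges on neither N8 nor O2. The fluorine atom, the benzene ring, the methyl group and the formyl group keep their own bonds as drawn.

What is new in the product is a five-membered ring of one oxygen, one nitrogen and three carbons, with C3 and C4 as stereocentres: C3 bears the formyl group and a hydrogen, C4 the methyl group and a hydrogen, and C1 the fluorinated benzene ring.

Both barriers count from the separated molecules, at B3LYP-D3(BJ)/def2-SVP, with geometries and harmonic frequencies of that level, as ideal gases at 298.15 K and 1 atm each; in this class two molecules meet at the saddle point. Added here are the changes in zero-point energy and thermal enthalpy and the entropy term, which is minus the temperature times the change in entropy. A correction of +13.9 kcal/mol leads from 5.4 kcal/mol in electronic energy to 19.3 kcal/mol in free energy. The entropy term alone comes to +13.4 kcal/mol: at the saddle point two molecules move as one unit, and free motion has turned into vibration. 1,460 reactions of the class are counted: their median correction is +13.2 kcal/mol, and four of five run from +11.6 kcal/mol to +14.5 kcal/mol; here it lies inside that range. Among these reactions a correction of +13.2 kcal/mol brought the electronic barrier to the one in free energy, within a margin of 1.6 kcal/mol, in at least four cases in five. This reaction's own sum, 18.6 kcal/mol, misses the computed 19.3 kcal/mol by 0.7 kcal/mol: inside the margin.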